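`Br[C:9]([CH:1]=[CH2:3])=[CH2:7].O=C1C=C(Br)C(=O)[CH:2]=[CH:6]1`

How much does the barrier of this Diels-Alder step change when the bromine on C9 of the diene is replaced by a methyl group?

Let us start from the drawing of the bromo reaction: `Br[C:9]([CH:1]=[CH2:3])=[CH2:7].O=C1C=C(Br)C(=O)[CH:2]=[CH:6]1>>O=C1C=C(Br)C(=O)[C@H:2]2[CH2:7][C:9](Br)=[CH:1][CH2:3][C@@H:6]12`. The methyl member uses the diene `[CH2:3]=[CH:1][C:9](=[CH2:7])C` and the same dienophile, `O=C1[CH:6]=[CH:2]C(=O)C(Br)=C1`. Two bonds must form, C3-C6 and C7-C2, and they close a six-membered ring. C1-C9 rises to a double bond, while C3-C1, C9-C7 and C6-C2 each drop to a single bond.

Now look at where the groups sit. The group we vary stands on C9, an inner carbon of the diene. C9 gains no new bond, but it is joined directly to C7, which does. The bromine of the dienophile sits on a ring carbon of the other double bond, and a carbonyl carbon stands between that ring carbon and C2. That part of the drawing is identical in both members, and both members have an endo transition state.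

The forecaster reasoned that the barrier depended mainly on how well the diene donated into the dienophile's empty orbital. A methyl group on C9 should raise the diene's filled frontier orbital and put extra electron density on C3 and C7. A bromine on C9 should pull electron density away, and it would return only a little through its lone pairs. The forecaster concluded that the methyl member would have the lower barrier. The forecaster guessed a number for that gap as well.

Here the level is ωB97M-V/def2-TZVP//B3LYP-D3(BJ)/def2-SVP in the gas phase, energies are told in electronic energy and a barrier is measured from the separated molecules, save where something else is named. Take the direction of the effect. The blind forecast that the methyl member would have the lower barrier holds: the barrier in electronic energy above the separated molecules at ωB97M-V/def2-TZVP//B3LYP-D3(BJ)/def2-SVP in the gas phase for the bromo member, 13.1 kcal/mol, is higher than that for the methyl member, 11.7 kcal/mol. The blind forecast of 2.0 kcal/mol for the gap by which the methyl member would lie below the other, both barriers taken in electronic energy above the separated molecules at ωB97M-V/def2-TZVP//B3LYP-D3(BJ)/def2-SVP in the gas phase, came out 0.6 kcal/mol too large, which counts as a hit. From one member to the other, the barrier in electronic energy above the separated molecules at ωB97M-V/def2-TZVP//B3LYP-D3(BJ)/def2-SVP in the gas phase of the bromo member lies 1.4 kcal/mol above that of the methyl member.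

Now turn to the transition state of each member. The charges are IAO charges and the bond orders are of Wiberg's kind, in the IAO basis, at B3LYP-D3(BJ)/def2-SVP. The group stands on C9, and C7 is its neighbour. The bond to ask about next is C7-C2, set beside C3-C6 at the other end of the diene. At the transition state of the methyl member, C7-C2 and C3-C6 are about equally far along. Turning to the other member, at the transition state of the bromo member, C7-C2 and C3-C6 are about equally far along. Setting the two members side by side for these bonds and their four end atoms, the two members are about the same in the share of its change in bond order that C3-C6 has made, the share of its change in bond order that C7-C2 has made, the charge on C3, the charge on C7, the charge on C6 and the charge on C2, all at the transition state. Along the reaction path, the transition state is early in both members.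

The step ends in the products `O=C1C(Br)=CC(=O)[C@@H]2CC=C(Br)C[C@H]12` and `CC1=CC[C@H]2C(=O)C=C(Br)C(=O)[C@H]2C1`. For that end of the path, the reaction energy in electronic energy between the separate, relaxed molecules of the two sides at ωB97M-V/def2-TZVP//B3LYP-D3(BJ)/def2-SVP in the gas phase for the methyl member, -46.0 kcal/mol, and that for the bromo member, -46.0 kcal/mol, are about the same. One last comparison comes from the geometry optimisation itself: the barrier in electronic energy above the separated molecules at B3LYP-D3(BJ)/def2-SVP in the gas phase for the methyl member, 4.5 kcal/mol, is lower than that for the bromo member, 5.8 kcal/mol.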